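`COc1ccc([C:5](=O)[O:6]/[CH:4]=[CH:8]\[CH:7]=[N:1]\C)cc1`

Here you have a para-methoxybenzoyl group on O6 and a methyl group on N1, at the two ends of one chain: `COc1ccc([C:5](=O)[O:6]/[CH:4]=[CH:8]\[CH:7]=[N:1]\C)cc1>>COc1ccc([C:5](=O)[N:1](C)/[CH:7]=[CH:8]\[CH:4]=[O:6])cc1`. The step drawn here, read from left to right, is a 1,5-shift of an acyl group from oxygen to nitrogen.

What is the reactant? Read it from the acyl end. The carbonyl carbon C5 bears the para-methoxyphenyl ring and a doubly bonded oxygen, and its third bond goes to O6. The ring carries its methoxy group para to C5, and no bond of that ring changes. O6 is bonded to C4, which carries one hydrogen. C4 is double-bonded to C8, with O6 and C7 on the same side of that double bond, and the molecule is an enol ester. C8 carries one hydrogen and is joined by a single bond to C7. C7 also carries one hydrogen and is double-bonded to N1. This end of the chain is an imine, with the methyl group on N1 trans to C8 across that double bond.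

Which bonds change? N1-C5 forms and O6-C5 breaks. Four further bonds change along the chain: C7-C8 rises to a double bond, C4-O6 rises to a double bond, N1-C7 drops to a single bond, and C8-C4 drops to a single bond.

What is new in the product? N1 is now an amide nitrogen, bearing the acyl group, its methyl group and C7. C4 is an aldehyde carbon with O6 as its carbonyl oxygen, and N1 and C4 stand on the same side of the new double bond at C7-C8.

Geometries from B3LYP-D3(BJ)/def2-SVP; on them electronic energies in the gas phase, barriers from the reactant at its lowest located minimum. 14.8 kcal/mol at M06-2X/def2-TZVP, 13.9 kcal/mol at ωB97M-V/def2-TZVP: this step's barrier moves by -0.9 kcal/mol between the two. Its class, 64 steps computed alike, has a median of -0.8 kcal/mol for that change, with eight of ten from -1.8 kcal/mol to -0.5 kcal/mol: this step lies inside that span. The barrier at M06-2X/def2-TZVP with the class's median added came within 1.0 kcal/mol of the barrier at ωB97M-V/def2-TZVP in eight of ten or more of these steps: allow for as much on a next step of the class. Tried on this step: 14.0 kcal/mol expected, 13.9 kcal/mol found at ωB97M-V/def2-TZVP: off by 0.1 kcal/mol, inside the allowance.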